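`Br[CH2:6][C:3]([CH:2]=[N+:1]=[N-:4])=[O:7]>>[N:4]#[N:1].Br[CH2:6][CH:2]=[C:3]=[O:7]`

`O=[C:3]([CH:2]=[N+:1]=[N-:4])[CH2:6]C1OCCO1>>[N:4]#[N:1].O=[C:3]=[CH:2][CH2:6]C1OCCO1`

The pair shown is made of two reactions of a single class: each time, from left to right as drawn, a Wolff rearrangement.

A single group on C6 separates the two reactions: the bromo member has a bromine atom there, and the 1,3-dioxolan-2-yl member has a five-membered ring with two oxygen atoms, joined to C6 through the ring carbon that stands between those oxygens. On the left-hand side of each reaction stands one molecule, a diazo ketone: C3 is the carbonyl carbon, bearing O7, with C6 on one side and C2 on the other, and C2 carries the chain of N1 and N4. On the right-hand side stand two molecules: dinitrogen, made of N1 and N4, and a ketene, with O7, C3 and C2 in a row and C6 on C2. The bond changes are the same in both members. The C6-C2 bond is new, while C6-C3 and C2-N1 are gone. C3-C2 rises to a double bond, and N1-N4, double on the left-hand side, is a triple bond on the right-hand side. The changed group sits on C6 itself, an atom whose bonds change, on each side.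

Reactants and products keep the structures optimised at B3LYP-D3(BJ)/def2-SVP, at whichever level their energy is computed; what is compared throughout is the electronic reaction energy in the gas phase; which member has the lower, that is the more negative, reaction energy is said only for differences above 1.0 kcal/mol; for both members the reaction energy is taken between the separate, relaxed molecules of the two sides, right-hand side less left-hand side.

The bromo member's reaction energy at B3LYP-D3(BJ)/def2-SVP amounts to -24.3 kcal/mol, the 1,3-dioxolan-2-yl member's to -23.7 kcal/mol: a difference of 0.6 kcal/mol, too close to call.

For the reaction energy at B3LYP-D3(BJ)/def2-TZVP the calculation returns -30.0 kcal/mol for the bromo member and -28.7 kcal/mol for the 1,3-dioxolan-2-yl member; the two differ by 1.3 kcal/mol, with the bromo member the lower.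

On paper, the 1,3-dioxolan-2-yl member's reaction forwards and the bromo member's backwards add up to an exchange, whose energy is the 1,3-dioxolan-2-yl member's reaction energy less the bromo member's.

The shifts from B3LYP-D3(BJ)/def2-SVP to B3LYP-D3(BJ)/def2-TZVP are -5.7 kcal/mol (the bromo member) and -5.0 kcal/mol (the 1,3-dioxolan-2-yl member); the difference reads +0.6 kcal/mol at B3LYP-D3(BJ)/def2-SVP and +1.3 kcal/mol at B3LYP-D3(BJ)/def2-TZVP and so changes by 0.7 kcal/mol.

For this class the count runs over 135 pairs, which draw on 108 reactions: a reaction energy shifts by 5.7 kcal/mol in the median, a difference by 0.4 kcal/mol (sizes only); eight in ten differences change by 0.8 kcal/mol at most; a lower member can be named at B3LYP-D3(BJ)/def2-SVP in 63 pairs: at B3LYP-D3(BJ)/def2-TZVP the same member is lower in 53, the other in none, and the call is too close in 10; the pairs counted for the class include this pair.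

Looking ahead to the next pair of this class, the difference at B3LYP-D3(BJ)/def2-SVP is kept as the estimate at B3LYP-D3(BJ)/def2-TZVP, with 0.8 kcal/mol either way covering eight cases out of ten; of the 63 ranked pairs the ranking survives in 53; for a single reaction energy the median shift is 5.7 kcal/mol: at least twice a difference's 0.4 kcal/mol; the 0.8 kcal/mol reflects how the differences scatter, not how accurate either level is.

For this pair the rule is off by 0.7 kcal/mol, a miss within the 0.8 kcal/mol that covers eight pairs in ten; at B3LYP-D3(BJ)/def2-SVP no lower member can be named, while at B3LYP-D3(BJ)/def2-TZVP the bromo member lies lower.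

How often such an estimate holds was counted on some computed cases of the class; for further cases it may hold less often.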